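Let us start with what the forecaster has in front of it: the two structures, the bonds that change, the level and the medium, and no number from the calculation. The step on the board is `CO[c:3]1o[cH:2][cH:7][cH:6]1.FC(F)(F)c1cccc([CH:5]=[O:4])c1>>CO[C@@:3]12O[C@@H:2]([CH:7]=[CH:6]1)[C@@H:5](c1cccc(C(F)(F)F)c1)[O:4]2`. As drawn, from left to right, this step is a hetero-Diels-Alder reaction of a diene with a heterodienophile. Partner A is `CO[c:3]1[cH:6][cH:7][cH:2]o1`, which bears C2, C3, C6 and C7, and partner B is `[O:4]=[CH:5]c1cccc(C(F)(F)F)c1`, which bears O4 and C5.

Let us read the drawing. C3 carries the methoxy group and the ring oxygen, and C2 carries a hydrogen and the same ring oxygen. C5 is the aldehyde carbon, attached to an aryl ring with a trifluoromethyl group. Two bonds form, C2-C5 and C3-O4. C5-O4 drops to a single bond, C2-C7 and C6-C3 each drop to a single bond, and C7-C6 rises to a double bond.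

The forecaster reasoned that the methoxy group on C3 would make that carbon the one best able to bear positive charge. It argued that the electrophilic aldehyde carbon C5 would bond to the nucleophilic terminus C2 and that O4 would approach C3. The forecaster pictured a transition state with C2-C5 short and C3-O4 still long. The forecaster thought that the ring of partner A would have to give up its stabilisation. It reasoned that a carbonyl group would be a poor partner here. It assumed that bringing two molecules together would cost free energy as well. The forecaster judged that these costs would set the barrier despite the polarisation of the pair. The forecaster concluded that the transition state would be early because the bonding should be strongly asynchronous.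

Let us fix the terms of the calculation: unless something else is named, an energy here is a free energy (low modes after Grimme, 1 atm) at B3LYP-D3(BJ)/def2-TZVP on geometries from B3LYP-D3(BJ)/def2-SVP in the gas phase and a barrier is counted from the separated molecules. The balance of the step is a 23.1 kcal/mol reaction energy in free energy (low modes after Grimme, 1 atm) between the separate, relaxed molecules of the two sides at B3LYP-D3(BJ)/def2-TZVP//B3LYP-D3(BJ)/def2-SVP in the gas phase. For the climb to the saddle point, the calculation gives a barrier that comes to 32.2 kcal/mol in free energy (low modes after Grimme, 1 atm) above the separated molecules at B3LYP-D3(BJ)/def2-TZVP//B3LYP-D3(BJ)/def2-SVP in the gas phase. The blind forecast of 28.0 kcal/mol for the barrier in free energy (low modes after Grimme, 1 atm) above the separated molecules at B3LYP-D3(BJ)/def2-TZVP//B3LYP-D3(BJ)/def2-SVP in the gas phase lies 4.2 kcal/mol under the calculated value.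

Now we look at the saddle point itself, which has a single imaginary frequency of 377i cm-1, and the path runs in one stage. This is the endo transition state, with the reacting atoms in a ring of six. The optimised structure has C2-C5 measuring 1.82 Å at the transition state, and the path ends with C2-C5 measuring 1.58 Å at the product end of the path. The blind forecast of 2.02 Å for C2-C5 at the transition state is 0.20 Å longer than the calculated value. For the contact to oxygen we find C3-O4 measuring 2.09 Å, and the path ends with C3-O4 measuring 1.47 Å at the product end of the path. The blind forecast of 2.55 Å for C3-O4 at the transition state is 0.46 Å longer than the calculated value.

We turn to the bonding, where the charges are IAO charges and the bond orders are of Wiberg's kind, in the IAO basis, at B3LYP-D3(BJ)/def2-SVP. The frontier orbitals of the separate partners come in here: the gap from the HOMO of partner A to the LUMO of partner B at B3LYP-D3(BJ)/def2-SVP, 3.2 eV, is smaller than the gap from the HOMO of partner B to the LUMO of partner A at B3LYP-D3(BJ)/def2-SVP, 8.1 eV. Across the forming bonds, partner A has given up 0.40 e of charge at the transition state, and partner B has taken up 0.40 e of charge at the transition state. Within the ring of partner A we see C7-C6 with a bond order of 1.65 at the transition state, C2-C7 with a bond order of 1.16 and C6-C3 with a bond order of 1.17. The carbonyl group shows C5-O4 with a bond order of 1.31. The two new bonds stand at C2-C5 with a bond order of 0.63 and C3-O4 with a bond order of 0.28. In terms of progress, C2-C5 has made 68% of its change in bond order, and C3-O4 has made 33% of its change in bond order. The two forming bonds have made 51% of their change in bond order on average, with a synchronicity of 0.65 at the transition state. Where on the path does the saddle point stand? The blind forecast that the transition state would be early does not hold: the transition state is central. For steps of this kind the more reliable ωB97M-V/def2-TZVP puts the reaction energy about 8 kcal/mol lower than B3LYP-D3(BJ)/def2-TZVP does, which would make it about +15 kcal/mol in free energy for this step.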